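Which groups sit at the reacting atoms? The reaction as drawn is `CC(C)[C:4]#[N+:2][N-:5][C:7](C)=[O:8]>>CC(C)[c:4]1[o:8][c:7](C)[n:5][n:2]1`. The step drawn here, read from left to right, is a ring closure of an N-acyl nitrile imine to a 1,3,4-oxadiazole.

What does the reactant hold at each end? In `C[C:7](=[O:8])[N-:5][N+:2]#[C:4]C(C)C`, C4 carries an isopropyl group and a triple bond to N2, which bears the formal positive charge. N5 bears the formal negative charge and links N2 to C7. C7 carries a methyl group and a double bond to O8, so C4 and O8 are the two ends of a chain of five atoms.

Which bonds change? C4-O8 forms. C7-O8 drops to a single bond, N5-C7 rises to a double bond, and C4-N2 drops from a triple to a double bond.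

What results? `C[c:7]1[n:5][n:2][c:4](C(C)C)[o:8]1` is a five-membered ring of C4, O8, C7, N5 and N2, and it carries no formal charge.

No structure was relaxed in a solvent model: each such model acts on the gas-phase geometries as they are; barriers are heights above the reactant at its lowest located minimum; all barriers rest on electronic energies from B3LYP-D3(BJ)/def2-SVP. This step's barrier is 5.6 kcal/mol in the gas phase and 6.2 kcal/mol in a conductor-like polarizable continuum model of toluene, and the shift is +0.6 kcal/mol. Among the steps counted for the class, 134 in all, the barrier shifts by a median of +0.8 kcal/mol, in eight of ten steps by +0.3 kcal/mol to +1.0 kcal/mol; this step is one of the counted; it lies within that span. For a further step that belongs to this class, to get the barrier in the conductor-like model of toluene, add 0.8 kcal/mol to the one in the gas phase, plus or minus 0.5 kcal/mol (so far does the span reach from its median); the margin is on the shift alone, not on how true the continuum model is; with 0.5 kcal/mol of margin on 0.8 kcal/mol, eight cases of ten share the sign of the shift, while its size runs from +0.3 kcal/mol to +1.0 kcal/mol. For the step at hand, 5.6 kcal/mol plus 0.8 kcal/mol gives 6.4 kcal/mol; computed in the conductor-like model of toluene, the barrier is 6.2 kcal/mol, and that leaves 0.2 kcal/mol, inside the margin; had nothing been added, 0.6 kcal/mol would lie between the two.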